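`COC(=O)C[N-:3]/[N+:4](C)=[N:2]/C.C[CH:8]=[CH2:6]`

Which ring of atoms do you watch in this step? It is the ring of the five reacting atoms at the saddle point, N3, N4 and N2 from one molecule, C8 and C6 from the other, in the reaction `COC(=O)C[N-:3]/[N+:4](C)=[N:2]/C.C[CH:8]=[CH2:6]>>COC(=O)C[N:3]1[N:4](C)[N:2](C)[C@H:8](C)[CH2:6]1`. The step drawn here, read from left to right, is a 1,3-dipolar cycloaddition of an azimine to an alkene. The shape of the transition state is exo, with methyl as the reference group.

What is the first molecule? `C/[N:2]=[N+:4](\C)[N-:3]CC(=O)OC` is a chain of three nitrogens. N3 has the formal negative charge and bears a methylene carrying the methyl ester group, N4 in the middle has the formal positive charge and a methyl group, and N2 is double-bonded to N4 and bears a methyl group. The second molecule, `[CH2:6]=[CH:8]C`, is propene: C8 bears the methyl group and C6 is the methylene end.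

Which bonds change? Two bonds form: N2-C8 and N3-C6. N2-N4 drops to a single bond, and so does C8-C6. What is new in the product? `COC(=O)C[N:3]1[CH2:6][C@@H:8](C)[N:2](C)[N:4]1C` is neutral, with a saturated ring of three nitrogens and two carbons, and C8 is drawn as a stereocentre.

One level throughout, B3LYP-D3(BJ)/def2-SVP, gas phase, geometries and harmonic frequencies included; in this class two molecules meet at the saddle point; each barrier is taken from the separated molecules. The energy that vibrations keep at absolute zero, the zero-point energy, differs between starting point and saddle point: that difference is added to the electronic barrier. This step's barrier: 19.8 kcal/mol in electronic energy, 21.3 kcal/mol with zero-point energy; the correction is +1.5 kcal/mol. Among 198 steps of this class the correction runs from +1.2 kcal/mol to +2.0 kcal/mol in four cases of five, with +1.6 kcal/mol as its median; the step told here lies inside that range. To estimate a further step of this class, add 1.6 kcal/mol to its electronic barrier and expect to be within 0.4 kcal/mol, as for at least four in five counted steps. 19.8 kcal/mol plus 1.6 kcal/mol makes 21.4 kcal/mol; computed: 21.3 kcal/mol; the gap, 0.1 kcal/mol, lies inside the margin.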